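Let us put the step on the board and read it slowly: `N#C[C:3]1=[CH:6]C[CH:8]=[CH:9]1.C[C:2]#[C:1]C#N>>C[C:2]1=[C:1](C#N)[C@H:6]2C[C@@H:8]1[CH:9]=[C:3]2C#N`.

Start with what sits where. In the five-membered ring, C3 carries a cyano group, while C6, C8 and C9 each carry one hydrogen, and a methylene carbon links C6 to C8. On the alkyne, C1 carries the second cyano group and C2 carries a methyl group.

The step drawn here, read from left to right, is a Diels-Alder reaction with an alkyne as the dienophile.

Two bonds form, C6-C1 and C8-C2. C1, with its cyano group, bonds to C6, the neighbour of the cyano-bearing C3. C2, with its methyl group, bonds to C8. C3-C9 rises to a double bond, and C6-C3 and C9-C8 each drop to a single bond. The triple bond C1-C2 is drawn as a double bond in the product. There, C6 and C8 are bridgeheads, joined by the methylene carbon, by the pair C1 and C2, and by the pair C3 and C9. At the transition state, the reacting atoms form a ring of six atoms.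

So what do we mean when we say "the barrier" of this step? How high is it, and does the figure move when we keep the structures and change the method?

We need a convention on the board: unless the sentence names something else, read every energy as electronic energy at ωB97M-V/def2-TZVP on geometries from B3LYP-D3(BJ)/def2-SVP in the gas phase and every barrier as measured from the separated molecules. On that footing, our saddle point stands at a 20.0 kcal/mol barrier in electronic energy above the separated molecules at ωB97M-V/def2-TZVP//B3LYP-D3(BJ)/def2-SVP in the gas phase.

Now we keep the structures fixed and let the method vary: on the geometries optimised at B3LYP-D3(BJ)/def2-SVP, the saddle point's and those of the minima on both sides, the barrier in electronic energy above the separated molecules in the gas phase comes to 15.4 kcal/mol at B3LYP-D3(BJ)/def2-SVP, 14.2 kcal/mol at B3LYP-D3(BJ)/6-31G(d), 20.8 kcal/mol at ωB97X-D/6-311+G(d,p) and 20.0 kcal/mol at ωB97M-V/def2-TZVP. Let us take two of these against the method that supplied the geometries. For the one that keeps the functional, with B3LYP-D3(BJ)/def2-SVP as the reference, B3LYP-D3(BJ)/6-31G(d)//B3LYP-D3(BJ)/def2-SVP gives a barrier, counted from the separated molecules, that is 1.2 kcal/mol lower, in electronic energy in the gas phase. For the one that changes it, with B3LYP-D3(BJ)/def2-SVP as the reference, ωB97X-D/6-311+G(d,p)//B3LYP-D3(BJ)/def2-SVP gives a barrier, counted from the separated molecules, that is 5.4 kcal/mol higher, in electronic energy in the gas phase.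

Where does the step lead? It ends in the bridged product `CC1=C(C#N)[C@H]2C[C@@H]1C=C2C#N`.

The step has a reaction energy of -30.0 kcal/mol in electronic energy between the minima at the two ends of the path at ωB97M-V/def2-TZVP//B3LYP-D3(BJ)/def2-SVP in the gas phase.

Beside it stands a reaction energy of -26.1 kcal/mol in electronic energy between the minima at the two ends of the path at B3LYP-D3(BJ)/def2-SVP in the gas phase.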